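We put the step on the board and begin where the forecaster began: `C[C:7]1=[CH:1][CH2:6][C:9](c2cc(F)cc(F)c2)=[CH:8][CH2:4]1>>C[c:7]1[cH:1][cH:6][c:9](-c2cc(F)cc(F)c2)[cH:8][cH:4]1.[H][H]`. The forecaster thought of a single concerted event: H6 on C6 and H4 on C4 would leave as one molecule while the ring became an arene. The step drawn here, read from left to right, is a loss of dihydrogen from a cyclohexa-1,4-diene to an arene.

Let us read the drawing slowly before anything else. The ring has six members. C6 and C4 are its two saturated carbons, and they face each other across the ring. On the left, C1-C7 and C8-C9 are the two double bonds of the ring. The methyl group sits on C7 and the difluorophenyl group on C9, so neither of those carbons gives up a hydrogen. Two bonds break, H6-C6 and C4-H4, and one forms, H6-H4.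

The forecaster reasoned that the cost would lie in two carbon-hydrogen bonds stretching at once, and mistook them for strong ones, though both are doubly allylic and so weak for carbon-hydrogen bonds. It reasoned that the two hydrogens would also have to approach one another across the ring. The forecaster thought that the aryl group would extend conjugation in the developing ring and that the methyl group would donate weakly. Both groups should lower the barrier slightly and should leave the mechanism alone. At the saddle point, both carbon-hydrogen bonds should be stretched past their normal length and still be unbroken. The hydrogen-hydrogen distance should already be close to that of the free molecule, only modestly longer. The forecaster concluded that the transition state would be central, since bond breaking and bond making should both be advanced and the ring should be partly converted.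

Now to the calculation, and we go straight to the saddle point. It carries a single imaginary frequency of 1442i cm-1, and the path runs in one stage. What moves in that mode? H6-H4 makes up 47% of the stretching of the three forming and breaking bonds in the imaginary mode, H6-C6 makes up 26% of the stretching of the three forming and breaking bonds in the imaginary mode, and C4-H4 makes up 26% of the stretching of the three forming and breaking bonds in the imaginary mode.

Next we take the distances one at a time, beginning on the C6 side. The optimised structures have H6-C6 measuring 1.11 Å at the reactant end of the path and H6-C6 measuring 1.50 Å at the transition state. The forecast of 1.45 Å for H6-C6 came out 0.05 Å too short, which counts as a hit. Across the ring we find C4-H4 measuring 1.11 Å at the reactant end of the path and C4-H4 measuring 1.51 Å at the transition state. H6-C6 at the transition state, 1.50 Å, and C4-H4, 1.51 Å, are about the same. The new bond comes next, with H6-H4 measuring 0.76 Å at the product end of the path and H6-H4 measuring 1.03 Å at the transition state. The forecast of 1.00 Å for H6-H4 came out 0.03 Å too short, which counts as a hit.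

Distances alone leave open how far each bond has travelled, so we need a second measure for the next question: by bond order is meant the Wiberg bond order in the IAO basis, by charge the IAO charge, at B3LYP-D3(BJ)/def2-SVP. The three reacting bonds show H6-C6 with a bond order of 0.46 at the transition state, C4-H4 with a bond order of 0.45 and H6-H4 with a bond order of 0.43. The two double bonds of the drawing stand at C1-C7 with a bond order of 1.67 and C8-C9 with a bond order of 1.61. Around C6 we read C6-C1 with a bond order of 1.19 and C6-C9 with a bond order of 1.16. Around C4 we read C7-C4 with a bond order of 1.16 and C4-C8 with a bond order of 1.21.

Let us put those on a common scale. H6-C6 stands at 50% of its change in bond order, and C4-H4 stands at 51% of its change in bond order. C4-H4 and H6-C6 are about equally far along at the transition state, and along the path C4-H4 and H6-C6 change together. H6-H4 stands at 43% of its change in bond order at the transition state. The three forming and breaking bonds have made 48% of their change in bond order on average, with a synchronicity of 0.95 at the transition state. The blind forecast that the transition state would be central holds: this is a central transition state.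

That leaves the energy, and we fix the convention before writing anything down: unless something else is named, an energy here is an electronic energy at ωB97M-V/def2-TZVP on geometries from B3LYP-D3(BJ)/def2-SVP in the gas phase, and a barrier is counted from the reactant at its lowest located minimum. Across the whole step we have a reaction energy of 2.1 kcal/mol in electronic energy between the separate, relaxed molecules of the two sides at ωB97M-V/def2-TZVP//B3LYP-D3(BJ)/def2-SVP in the gas phase. For the climb to the saddle point, the calculation arrives at a barrier in electronic energy above the reactant at its lowest located minimum at ωB97M-V/def2-TZVP//B3LYP-D3(BJ)/def2-SVP in the gas phase that comes to 50.1 kcal/mol. The blind forecast of 44.0 kcal/mol for the barrier in electronic energy above the reactant at its lowest located minimum at ωB97M-V/def2-TZVP//B3LYP-D3(BJ)/def2-SVP in the gas phase came out 6.1 kcal/mol too low.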